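Bonds to make and break in `N#C[C:5]#[CH:8].C[S:2][OH:3]>>C[S@:2]([C:5](C#N)=[CH2:8])=[O:3]`: C8-H3 and C5-S2 form, O3-H3 breaks. The step drawn here, read from left to right, is a syn addition of a sulfenic acid to an alkyne over five centres, giving the vinyl sulfoxide. In the alkyne, C8 is the terminal carbon and carries one hydrogen of its own, while C5 is the inner carbon and carries the cyano group. The sulfenic acid has a methyl group on S2, and O3 holds H3. The five centres are C8, C5, S2, O3 and H3. C8-C5 is a triple bond in the alkyne and drops to a double bond in the product; S2-O3 is single in the sulfenic acid and rises to a double bond. The product has a methylene end at C8, and S2 is drawn as a stereocentre carrying the methyl group, O3 and C5. Every barrier here is an electronic energy at B3LYP-D3(BJ)/def2-SVP; no structure was relaxed in a solvent model: each such model acts on the gas-phase geometries as they are; as its zero a barrier has the separated molecules. For this step a barrier of 5.1 kcal/mol in the gas phase stands beside one of 6.8 kcal/mol in a conductor-like polarizable continuum model of toluene: a change of +1.7 kcal/mol. Across the 338 steps counted in this class, the median shift of the barrier is +1.8 kcal/mol; eight of ten lie between +1.4 kcal/mol and +2.1 kcal/mol; this step belongs to those counted and lies within that span. Turning to a further step of this class, the class's rule gives that step's barrier in the conductor-like model of toluene as the one in the gas phase plus 1.8 kcal/mol, the margin being 0.4 kcal/mol (so far does the span reach from its median); the margin speaks of the shift alone and leaves open whether the continuum model is right. With this step's own numbers the rule reads 5.1 kcal/mol plus 1.8 kcal/mol, or 6.9 kcal/mol, beside 6.8 kcal/mol computed in the conductor-like model of toluene, and that leaves 0.1 kcal/mol, inside the margin; had nothing been added, 1.7 kcal/mol would lie between the two.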